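`C1CC12[CH:3]=[CH:6][CH:1]=[CH:2]2.C/[N:5]=[CH:7]/C1CC1`

I start with a ring of six atoms: C3, C6, C1 and C2 from the diene `C1CC12[CH:3]=[CH:6][CH:1]=[CH:2]2`, N5 and C7 from `C/[N:5]=[CH:7]/C1CC1`. These six atoms are where I look. C2 and C3 are the two ends of the diene. One carbon is bonded to both of them, and that carbon also belongs to a three-membered ring. N5 carries a methyl group. C7 carries a cyclopropyl group. One of the two paths, as drawn, is `C1CC12[CH:3]=[CH:6][CH:1]=[CH:2]2.C/[N:5]=[CH:7]/C1CC1>>C[N:5]1[C@@H:2]2C3(CC3)[C@@H:3]([CH:6]=[CH:1]2)[C@H:7]1C1CC1`.

I read the bonds off that drawing. C3-C7 forms. C2-N5 forms. One new bond joins carbon to carbon, the other joins carbon to nitrogen. Each of them links an end of the diene to an end of the carbon-nitrogen double bond. C7-N5 drops to a single bond. C3-C6 drops to a single bond as well, and so does C1-C2. C6-C1 rises to a double bond. In the product, the carbon bonded to C2 and C3 bridges a six-membered ring.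

Now the fork. Both paths make the same two bonds. What separates them is a name: one path is endo, the other exo, and the name goes by the cyclopropyl group on C7. The endo product is `CN1[C@H](C2CC2)[C@@H]2C=C[C@H]1C21CC1`. The exo product is `CN1[C@H](C2CC2)[C@H]2C=C[C@@H]1C21CC1`. These two have the same atoms in the same connections and differ in configuration.

So I have two questions. How long are the two new bonds at each transition state? How high is each barrier, counted from the same starting molecules? I leave both open and go path by path.

I take the endo path. It shows lengths of 2.07 Å for C3-C7 and 2.12 Å for C2-N5 at the endo transition state. I turn to the exo path. It shows lengths of 2.14 Å for C3-C7 and 2.02 Å for C2-N5 at the exo transition state.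

Lengths alone are a poor scale for progress, and I want a scale. Here it is: the bond orders are of Wiberg's kind, in the IAO basis, at B3LYP-D3(BJ)/def2-SVP. What do the two paths have in common? The two paths are about the same in the share of its change in bond order that C3-C7 has made and the share of its change in bond order that C2-N5 has made, all at the transition state. I look at the exo structure by itself. At the exo transition state, C2-N5 and C3-C7 are about equally far along. Where does each saddle point lie between the two ends of its path? The transition state is central in both paths.

That settles what is shared. Now I go to what differs, one bond at a time. I take the carbon-carbon bond. C3-C7 at the exo transition state, 2.14 Å, is longer than that bond at the endo transition state, 2.07 Å. Next comes the carbon-nitrogen bond. C2-N5 at the exo transition state, 2.02 Å, is shorter than that bond at the endo transition state, 2.12 Å.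

The geometry is done. I move to the energies and fix the convention once: the level is ωB97M-V/def2-TZVP//B3LYP-D3(BJ)/def2-SVP in the gas phase, the energies are given in electronic energy and a barrier is counted from the separated molecules, unless something else is named. Both paths leave from the same two molecules. From the exo path to the endo path the barrier in electronic energy above the separated molecules at ωB97M-V/def2-TZVP//B3LYP-D3(BJ)/def2-SVP in the gas phase goes up by 3.4 kcal/mol, from 28.2 kcal/mol to 31.6 kcal/mol. I commit to the verdict for this pair: the exo path is favoured over the endo path, of the paths computed.

The method of the geometries gives its own pair of numbers. The barrier in electronic energy above the separated molecules at B3LYP-D3(BJ)/def2-SVP in the gas phase on the exo path, 23.9 kcal/mol, is lower than that on the endo path, 27.3 kcal/mol. The products are still to be compared. The reaction energy in electronic energy between the separate, relaxed molecules of the two sides at ωB97M-V/def2-TZVP//B3LYP-D3(BJ)/def2-SVP in the gas phase on the exo path, -12.5 kcal/mol, is lower than that on the endo path, -10.8 kcal/mol.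

One question is left. Does the barrier go along with the C2-N5 distance at the transition state?

In this pair the lower barrier in electronic energy above the separated molecules at ωB97M-V/def2-TZVP//B3LYP-D3(BJ)/def2-SVP in the gas phase goes with the shorter C2-N5 distance at the transition state.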